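I start with what the forecaster could see. It had the two drawn structures, the list of bonds that change, the method and the medium. It had no energy, no length, no bond order. I want to walk the same road and then check each stop.

The reactant is `[H]/N=[C:6](\[C:1]#[C:7]N)[NH2:3]`. The product is `N=[C:6]=[C:1]=[C:7](N)[NH2:3]`. I read the change off the drawings. N3 is an amino nitrogen. It sits on C6, the carbon that also carries the imine nitrogen. C6 is joined to C1, and C1 is joined to C7 by a triple bond. C7 already carries an amino group of its own. In the product N3 sits on C7, so C7 ends with two amino groups. C6-N3 breaks. N3-C7 forms. The chain from C6 through C1 to C7 is drawn with two double bonds in the product. The reacting atoms are N3, C6, C1 and C7, which makes a ring of four atoms at the saddle point.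

Now the forecast. The forecaster reasoned that one atom must bridge the two ends of a three-carbon unit. It thought that the reach across a nearly linear alkyne would make this bridge costly. The forecaster argued that the lone pair on N3 could engage C7 while the old bond stretches. It judged that this help would be limited, so it expected a high barrier. The forecaster pictured N3 with stretched partial bonds to C6 and to C7 at once. It assumed that the two contacts would be almost equal in length. The forecaster concluded that such a symmetric bridge should lie in the middle of the path.

I begin the check with geometry. At the start of the path the optimised structure has C6-N3 at 1.38 Å at the reactant end of the path. I move to the saddle point, where the old bond appears as C6-N3 at 1.52 Å at the transition state. For this breaking bond, the forecast of 1.90 Å for C6-N3 is 0.38 Å longer than the calculated value. The new contact is next, and the calculation places N3-C7 at 1.75 Å. The forecast of 1.92 Å for N3-C7 is 0.17 Å longer than the calculated value. Where this bond ends up is told by N3-C7 at 1.38 Å at the product end of the path.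

Lengths are one measure. Bond orders are another, and I need a convention for them: charges are IAO charges and bond orders are Wiberg bond orders in the IAO basis. The saddle point carries a bond order of 0.60 for N3-C7 at the transition state and a bond order of 0.86 for C6-N3. I also look at the carbon chain, which has a bond order of 1.84 for C1-C7 and a bond order of 1.08 for C6-C1. Next I ask how much of each change is done. In the calculation, N3-C7 stands at 50% of its change in bond order. Alongside it, C6-N3 stands at 26% of its change in bond order. As one figure, the two forming and breaking bonds have made 38% of their change in bond order on average. On the place of the saddle point along the path, the blind forecast that the transition state would be central does not hold: the saddle point is early. The course of the path is also settled: the path runs in two stages through a single transition state, with no minimum between them.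

The energy is what remains. The convention comes before any value: barriers are counted from the minimum at the reactant end of the path; unless something else is named they are given in electronic energy, in the gas phase, at B3LYP-D3(BJ)/def2-SVP. Between the two ends I find a reaction energy in electronic energy between the minima at the two ends of the path at B3LYP-D3(BJ)/def2-SVP in the gas phase that comes to -4.3 kcal/mol. The climb to the four-atom ring comes out as a 56.7 kcal/mol barrier in electronic energy above the minimum at the reactant end of the path at B3LYP-D3(BJ)/def2-SVP in the gas phase. Against that number, the blind forecast of 50.0 kcal/mol for the barrier in electronic energy above the minimum at the reactant end of the path at B3LYP-D3(BJ)/def2-SVP in the gas phase lies 6.7 kcal/mol under the calculated value.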